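`[Au+:1]<-1(<-[C:2](#[C:4]1c1cc(C(N[C@H](C)c2ccc3ccccc3c2)=O)ccc1[NH2:3])C)<-[C:5]1N(c2c(C)cccc2C)C=CN1c1c(cccc1C)C>>[Au:1](<-[C:5]1N(C=CN1c1c(C)cccc1C)c1c(C)cccc1C)[C:4]1=[C:2](C)[NH2+:3]c2c1cc(cc2)C(N[C@@H](c1ccc2ccccc2c1)C)=O`. Start at the naphthyl end: that ring system sits on a stereocentre with a methyl group, and the same carbon holds the amide nitrogen. The amide carbonyl carbon sits on a benzene ring, which carries N3 as a primary amine and, on the ring carbon beside it, C4 of the alkyne. C4-C2 ends in a methyl group on C2. Then comes the metal: Au1 holds that alkyne side-on through C2 and C4. At the start Au1 holds a dixylyl imidazolylidene carbene. The complex is a cation with one charge, computed without a counterion.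

What happens here is the attack of an ortho heteroatom on an aryl alkyne bound to gold. In the drawing C2-N3 forms, and Au1-C2 breaks. Behind both geometries and energies stands a neural network potential named OrbMol v2. In the end drawing, N3, C2 and C4 form a new ring fused to the benzene ring, N3 carries two hydrogens, and Au1 sits on C4 and C5.

A few things stay open. How far along is N3 at the transition state, and how far has the metal left C2? Does Au1 slide onto C4 by then? How much of the alkyne survives, what happens to the angle at C4, and does the line through Au1 hold?

C2-N3 moves from 2.28 Å in the transition structure to 1.52 Å in the product form. Au1-C2 moves from 2.24 Å in the reactant form to 2.70 Å at the transition state and to 3.06 Å in the product form. Au1-C4 is 2.08 Å at the saddle, against 2.25 Å in the reactant form and 2.04 Å in the product form. At the transition state C4-C2 stands at 1.26 Å; it is 1.23 Å in the reactant form and 1.33 Å in the product form. At the transition state the angle Au1-C4-C2 comes to 105°; it is 74° in the reactant form and 129° in the product form. The angle C5-Au1-C4 is 175° in the transition state and 176° in the product form.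

OrbMol v2 approximates ωB97M-V/def2-TZVPD, and a small network trained at that level on similar steps corrected the electronic energies. Now the energies. Gas-phase electronic energy is meant, measured from the starting minimum, if nothing else is said. The step passes through a saddle point 17.2 kcal/mol above the start in electronic energy. The barrier is that of one initial conformer. Next comes 18.1 kcal/mol as the free energy of activation at 298 K and one atmosphere (low modes after Grimme). The correction enters the electronic energy only, and the thermal terms are the potential's own. The second minimum sits 1.8 kcal/mol below the first in electronic energy. In free energy at 298 K, the end minus the start is 3.2 kcal/mol. Zero-point energy is left out of the electronic energies. The tally also holds 19.0 kcal/mol in electronic energy for the reverse step.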